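Follow the step `Fc1cccc([C@@H:1]2[CH2:4][C@@H:5]3[CH:8]=[CH:10][C@H:11]2[CH:2]=[CH:6]3)c1>>Fc1cccc([CH:1]=[CH2:4])c1.[cH:5]1[cH:8][cH:10][cH:11][cH:2][cH:6]1` from its reactant end to its product end: which bonds change, where does the transition state lie, and how high is the barrier?

C1 carries a hydrogen and an aryl ring with a fluorine meta to the point of attachment, while its neighbour C4 is a bare methylene. C1 is bonded to C11, and C4 is bonded to C5. C5 and C11 are the bridgeheads, and each carries one hydrogen. Three links join them: the double bond C8-C10 on one side, the double bond C2-C6 on another, and the saturated bridge C1-C4 on the third. As drawn, from left to right, this step is a retro-Diels-Alder loss of an alkene from a bicyclooctadiene to an arene.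

Two bonds break, C5-C4 and C11-C1. The bridge leaves as the alkene `[CH2:4]=[CH:1]c1cccc(F)c1`, in which C1-C4 rises to a double bond. The remaining carbons C5, C8, C10, C11, C2 and C6 end up as the benzene `[cH:5]1[cH:8][cH:10][cH:11][cH:2][cH:6]1`. On the way, C5-C8, C5-C6, C10-C11 and C11-C2 gain double-bond character, and C8-C10 and C2-C6 give up part of theirs.

From the structures alone, one would expect the new benzene ring to make the step strongly exothermic. The forecaster reasoned that this gain should pull the transition state toward the reactant side. Both bridge bonds should then be only partly stretched at the top of the barrier, and the forecaster concluded that the transition state would be early. The forecaster judged that the two bridge bonds would differ. The forecaster argued that C1 could pass a developing radical or partial charge into its aryl ring, whereas C4 would have no such outlet. It expected C11-C1 to stretch ahead of C5-C4 for that reason. No intermediate should intervene, and the forecaster pictured one continuous stage from reactant to products. The forecaster reasoned that two carbon-carbon single bonds would have to be partly broken before the ring could give back any energy, and that the aryl group on C1 would ease this cost.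

Now to the path itself. Energies are given in electronic energy at B3LYP-D3(BJ)/def2-SVP in the gas phase, unless something else is named, and a barrier is counted from the minimum at the reactant end of the path. Throughout, charges are IAO charges and bond orders are Wiberg bond orders in the IAO basis.

On the climb the eye goes to the two bridge bonds: at 25% of the stretch of the path in which the bonds change the electronic energy at B3LYP-D3(BJ)/def2-SVP in the gas phase is 17.6 kcal/mol above the minimum at the reactant end of the path, with C5-C4 at 1.71 Å (bond order 0.83), C11-C1 at 2.07 Å (0.62).

Where does the transition state lie? The transition state lies at 46% of the stretch of the path in which the bonds change. Regarding its position, the blind forecast that the transition state would be early does not hold: judged by how far the bond changes have come, the transition state is central.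

How high is the top? Counted up to this point, the step has a barrier in electronic energy above the minimum at the reactant end of the path at B3LYP-D3(BJ)/def2-SVP in the gas phase that comes to 23.4 kcal/mol. Right beside it stands a barrier in electronic energy above the minimum at the reactant end of the path at ωB97M-V/def2-TZVP//B3LYP-D3(BJ)/def2-SVP in the gas phase that comes to 31.6 kcal/mol. The blind forecast of 34.0 kcal/mol for the barrier in electronic energy above the minimum at the reactant end of the path at B3LYP-D3(BJ)/def2-SVP in the gas phase was 10.6 kcal/mol too high.

And the two bridge bonds at the transition state? At the transition state, C11-C1 is further along than C5-C4. Across the path, C11-C1 reaches half of its change at 39% of the stretch of the path in which the bonds change, and C5-C4 reaches half of its change at 52% of that stretch. As to the sequence, the blind forecast that C11-C1 would change before C5-C4 along the path has the numbers leaning in its favour: they put C11-C1 ahead, though not by enough on every measure for a firm call. The forecast that the path would run in one stage holds: along the path the bonds change in one stage.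

Beyond the top, the two bridge bonds are again the thing to read: at 77% of the stretch of the path in which the bonds change the electronic energy at B3LYP-D3(BJ)/def2-SVP in the gas phase is 11.3 kcal/mol above the minimum at the reactant end of the path, with C5-C4 at 2.30 Å (bond order 0.17), C11-C1 at 2.52 Å (0.10).

The point at 77% of that stretch is not the path's end: its energy stands 25.1 kcal/mol above the minimum at the product end of the path. The calculation gives a reaction energy of -13.8 kcal/mol in electronic energy between the minima at the two ends of the path at B3LYP-D3(BJ)/def2-SVP in the gas phase.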